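A: The problem as set: take the step `C=[C:6]1C[C:9](O)=[C:2](C)[N:3]1C>>C=[C:6]1C[C:9]1(O)/[C:2](C)=[N:3]/C`, in which a five-membered ring turns into a three-membered ring bearing an imine side chain. How high is the barrier, and where does the transition state lie between reactant and product? On the convention: barriers are counted from the reactant as the data set optimised it on its own; unless something else is named they are given in electronic energy, in the gas phase, at B3LYP-D3/TZVP. The energies are the RGD1 data set's own, at B3LYP-D3/TZVP; the set assigned the saddle point to this reaction with a trained classifier and reports no path followed from it at a DFT level; bond orders and charges are ours, at B3LYP-D3(BJ)/def2-SVP on the data set's geometries.

B: Begin with the drawings. Which bonds change?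

A: In the reactant, C6 carries the exocyclic methylene group and is bonded to N3. C9 carries the hydroxyl group and is doubly bonded to C2, which carries a methyl group and is bonded to N3. In the product, N3-C6 breaks and C9-C6 forms. N3-C2 rises to a double bond. C9-C2 drops to a single bond. The four reacting atoms C6, N3, C2 and C9 make up a four-membered ring at the saddle point.

B: What would one say about the height from the structures alone?

A: The forecaster reasoned that a conjugated five-membered ring is traded for a three-membered ring with an imine. It reasoned that the migrating carbon is vinylic, so that any radical or charged character there would be poorly supported. It also expected C6 to have to stay within bonding reach of both N3 and C9, which should cost further energy. The barrier was therefore expected to lie above that of ordinary pericyclic rearrangements.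

B: And the calculation?

A: For this step the calculation gives a 79.1 kcal/mol barrier in electronic energy at B3LYP-D3/TZVP in the gas phase (above the reactant as the data set optimised it on its own). On the height: the blind forecast of 62.0 kcal/mol for the barrier in electronic energy at B3LYP-D3/TZVP in the gas phase (above the reactant as the data set optimised it on its own) came out 17.1 kcal/mol too low.

B: What about the two sides against each other?

A: The calculation gives a reaction energy of 28.5 kcal/mol in electronic energy at B3LYP-D3/TZVP in the gas phase (between the molecules of the two sides, each as the data set optimised it on its own). For the way back it gives a reverse barrier of 50.7 kcal/mol in electronic energy at B3LYP-D3/TZVP in the gas phase (above the product as the data set optimised it on its own).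

B: Now the geometry of the saddle point. How long are the two partial bonds?

A: The forecaster expected both to be stretched beyond normal single bonds. It reasoned that the breaking bond should be the shorter of the two, since a carbon-nitrogen distance would begin shorter than a carbon-carbon one.

B: And what does the saddle point show?

A: The calculation gives lengths of 2.01 Å for C9-C6 and 2.23 Å for N3-C6 at the transition state. The guess that the breaking bond would be the shorter of the two did not hold. For the forming bond, the forecast of 2.15 Å for C9-C6 came out 0.14 Å too long, which counts as a hit. For the breaking bond, the forecast of 2.05 Å for N3-C6 came out 0.18 Å too short.

B: Lengths of unlike bonds are awkward to compare. How far has each bond changed?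

A: A definition is needed here: by bond order is meant the Wiberg bond order in the IAO basis, by charge the IAO charge, at B3LYP-D3(BJ)/def2-SVP on the data set's geometries. The calculation gives a C9-C6 bond order of 0.42 at the transition state and an N3-C6 bond order of 0.34. In shares of the change, C9-C6 has made 42% of its change in bond order, and N3-C6 has made 71% of its change in bond order. N3-C6 is further along than C9-C6 at the transition state.

B: Do the two bonds of the nitrogen-carbon-carbon unit show the shift as well?

A: There the calculation gives an N3-C2 bond order of 1.55 at the transition state and a C9-C2 bond order of 1.27.

B: Is charge separated between the atoms that part?

A: The calculation puts 0.09 e on C6 and -0.30 e on N3.

B: Then the position of the transition state.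

A: On the average of the two bonds: the two forming and breaking bonds have made 57% of their change in bond order on average. By the calculation, the transition state is central.

The answer: a barrier of 79.1 kcal/mol in electronic energy at B3LYP-D3/TZVP in the gas phase (above the reactant as the data set optimised it on its own); a central transition state.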